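Reactant end of the path: nothing has moved yet, every bond is as drawn. The step: `C[C:6]1=[CH:3][CH2:10][S:2](=O)(=O)[CH2:4][CH:9]=[C:5]1c1cccc(F)c1>>C/[C:6]([CH:3]=[CH2:10])=[C:5](\c1cccc(F)c1)[CH:9]=[CH2:4].O=[S:2]=O`. The step drawn here, read from left to right, is a cheletropic loss of sulfur dioxide from a 2,7-dihydrothiepine 1,1-dioxide to a hexa-1,3,5-triene whose middle double bond is cis along the chain. In the triene that forms, the chain runs cis through the middle double bond, so the two other groups on that bond, one of them a methyl group, stand cis to each other; whether the bond is labelled E or Z depends only on the priority ranks of its groups.

Back to the reactant, to walk the ring. It is a seven-membered ring of six carbons and one sulfur. Going round from sulfur: S2 is bonded to the methylene carbon C10, then comes C3, a carbon with one hydrogen, then C6, which bears the methyl group. C6 is singly bonded to C5, which bears the aryl group, a phenyl ring with fluorine meta to its point of attachment. Then comes C9, a carbon with one hydrogen, then C4, a methylene carbon bonded to S2. The two ring double bonds are C3-C6 and C5-C9. S2 carries two oxygens, each drawn with a double bond, and no atom has a formal charge.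

Side by side, C10 and C4 are both methylene carbons and C3 and C9 both carry one hydrogen; the two arms from S2 differ at C6 and C5, methyl on one, aryl on the other. Each bond to sulfur runs to a methylene carbon, and each methylene carbon is bonded to one end of a ring double bond. The methyl group is on the carbon two bonds from C10, the aryl group on the carbon two bonds from C4.

Now the changes, left to right. C10-S2 breaks. C4-S2 breaks. Sulfur leaves with its two oxygens as sulfur dioxide. C10-C3 rises to a double bond, and C9-C4 rises to a double bond, which turns C10 and C4 into the methylene ends of the chain. C6-C5 rises to a double bond. C3-C6 drops to a single bond, and C5-C9 drops to a single bond. Every carbon-carbon link of the triene is already there in the ring: the chain is the ring's six carbons in the same sequence, opened at sulfur. Along that chain the double bonds go from two to three, and one molecule becomes two. The methyl group stays on C6 and the aryl group on C5, the two carbons of the middle double bond. No hydrogen moves, and the aryl ring and its fluorine take no part in the drawn changes.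

Counted from the minimum at the reactant end of the path, the energies are electronic, at B3LYP-D3(BJ)/def2-SVP in the gas phase; how far a bond has come is measured by the share made of its change in Wiberg bond order from end to end of the path. The barrier comes to 23.1 kcal/mol, the reaction energy to +16.6 kcal/mol. The saddle point has C10-S2 at 2.34 Å (bond order 0.28) and C4-S2 at 2.49 Å (bond order 0.20). There the two breaking bonds have come 69% of their way on the mean; in its class, 106 steps computed alike, the median is 64% and eight of ten lie between 59% and 67%: this step lies over the upper end of that span. Halved at the median of their reaction energies, +12.3 kcal/mol, these steps show a median of 63% at the saddle points of the less uphill half and of 65% in the other half: 2 points apart, the less uphill half the less far along, but step by step the tie is weak (a correlation of +0.47 between reaction energy and progress; under +0.50): in this class the two halves do not part clearly; this step is of the more uphill half. Three classes computed alike, in the order of their median reaction energies, each with that median and with the median of how far the bonds have come at its saddle points: a Curtius rearrangement, 223 steps: -47.6 kcal/mol, 34%; a hetero-Diels-Alder reaction of a heterodiene with an alkene, 153 steps: -28.7 kcal/mol, 36%; this step's class, 106 steps: +12.3 kcal/mol, 64%. Eight of ten or more of the steps of this step's class keep within 5 points of its median; allow for as much on a next step of the class. With the geometries unchanged, a better level, ωB97M-V/def2-TZVP, gives this step a barrier of 40.1 kcal/mol and a reaction energy of +25.8 kcal/mol. At ωB97M-V/def2-TZVP the median reaction energy for this step's class would be about +22 kcal/mol in place of +12.3 kcal/mol. At ωB97M-V/def2-TZVP the median reaction energy for the Curtius rearrangement would be about -56 kcal/mol in place of -47.6 kcal/mol.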